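The one bond to be made in `C[C:4]#[N+:7][CH-:3][C:9](Cc1ccccc1)=[CH2:6]>>C[C:4]1=[N:7][CH:3]=[C:9](Cc2ccccc2)[CH2:6]1` is C4-C6, which joins the two ends of a chain, and no bond is lost outright: C9-C6 drops to a single bond, C3-C9 rises to a double bond, and C4-N7 goes from the triple bond of the reactant to a double bond. The reactant is an open-chain, overall neutral molecule with two formal charges, positive on N7 and negative on C3, and its chain runs from C4 through N7, C3 and C9 to C6. A methyl group sits on C4, at the end of the chain that carries the triple bond. C3 bears one hydrogen. A benzyl group sits on C9, the inner carbon of the carbon-carbon double bond, and C6 is the methylene end of that double bond. The product has no formal charges and contains a five-membered ring with one nitrogen atom. In that ring, C6 is a methylene carbon bonded to both C4 and C9, and the charges on N7 and C3 are gone.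

For this reaction's class there is a card (a summary in numbers, counted over reactions of one class), made from 53 reactions that we computed ourselves; as drawn, each is a 1,5-electrocyclisation of a C-vinyl nitrile ylide; all of them start from a nitrile ylide with a prop-1-en-2-yl group on the carbanion carbon and a carbon group on the nitrile carbon, a C-vinyl nitrile ylide with methyl on the nitrile carbon and a group on the inner carbon of the vinyl group or a C-vinyl nitrile ylide with a para-substituted phenyl ring on the nitrile carbon. The setting: electronic energy, ωB97M-V/def2-TZVP//B3LYP-D3(BJ)/def2-SVP, the gas phase; a barrier is measured from the minimum at the reactant end of the path. The barriers on the card centre on a median of 9.9 kcal/mol and, for eight of ten, stay between 9.1 kcal/mol and 10.8 kcal/mol. As an estimate for a member left out, the median of the others has a mean absolute error of 0.6 kcal/mol; for 100% of the members it lies within two kcal/mol. The card's estimate for this reaction, made without it, comes to 9.9 kcal/mol. This reaction's barrier from the calculation itself is 10.2 kcal/mol. Against the card's middle eight tenths this barrier lies inside the span. The estimate came out 0.3 kcal/mol too low, a miss smaller than the card's mean error of 0.6 kcal/mol. At the saddle point, C4-C6: between 2.43 Å and 2.46 Å in eight of ten of the card's reactions, 2.45 Å by the card's estimate, 2.40 Å in the calculation.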